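I start with what is drawn. `C/[C:9](CC#N)=[S+:4]\[O-:8]` has carbon C9 doubly bonded to sulfur S4, and O8 hangs on S4. The formal charges sit on those last two atoms: plus on S4, minus on O8. C9 carries two groups, a methyl group and a cyanomethyl group. So C9 has no hydrogen of its own. The cyano group stands one methylene away from C9.

The partner is `[CH:7]#[C:6]c1ncco1`. Its triple bond runs between C6 and C7. C6 bears the oxazole ring, joined through the ring carbon that lies between the ring oxygen and the ring nitrogen. C7 bears a hydrogen and nothing else. So the two ends of the triple bond differ, and that gives me a fork.

C9, S4 and O8 form a three-atom unit. Its two ends, C9 and O8, must each find one alkyne carbon. That closes a ring of five atoms: C9, S4, O8 and the two alkyne carbons.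

One way, C9-C7 forms and O8-C6 forms. This puts the substituted alkyne carbon on oxygen, and I call it the substituted carbon at oxygen path: `C/[C:9](CC#N)=[S+:4]\[O-:8].c1coc([C:6]#[CH:7])n1>>C[C@:9]1(CC#N)[S:4][O:8][C:6](c2ncco2)=[CH:7]1`. The other way, C9-C6 forms and O8-C7 forms. This puts the substituted alkyne carbon on carbon, and I call it the substituted carbon at carbon path: `C/[C:9](CC#N)=[S+:4]\[O-:8].c1coc([C:6]#[CH:7])n1>>C[C@:9]1(CC#N)[S:4][O:8][CH:7]=[C:6]1c1ncco1`. On both, C9-S4 drops to a single bond and the triple bond becomes a double bond. In both products C9 is a ring carbon with its methyl and cyanomethyl groups still on it.

What should decide between the two? A blind forecaster reasoned that C9 would act as the nucleophilic end of the three-atom unit, which is probably a mistake, as in a sulfine like this one that end is normally the oxygen. It reasoned that the oxazole ring would pull density from the triple bond and leave C7 as the electrophilic end. Taking C9 as the nucleophilic end, the forecaster judged that C9 on C7 would suit the polarity of the partners, and that C9 on C6 would work against it. The forecaster thought that C9 on C6 would also press the oxazole ring against the methyl and cyanomethyl groups. The forecaster expected that the substituted carbon at oxygen path would have the lower barrier, and it guessed a definite gap between the two.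

What follows is electronic energy at ωB97M-V/def2-TZVP on geometries from B3LYP-D3(BJ)/def2-SVP in the gas phase wherever nothing else is named, with each barrier counted from the separated molecules. The blind forecast that the substituted carbon at oxygen path would have the lower barrier does not hold: the barrier in electronic energy above the separated molecules at ωB97M-V/def2-TZVP//B3LYP-D3(BJ)/def2-SVP in the gas phase on the substituted carbon at oxygen path, 23.2 kcal/mol, is higher than that on the substituted carbon at carbon path, 19.7 kcal/mol. On the size of the gap, the blind forecast of 3.0 kcal/mol for the gap by which the substituted carbon at oxygen path would lie below the other, both barriers taken in electronic energy above the separated molecules at ωB97M-V/def2-TZVP//B3LYP-D3(BJ)/def2-SVP in the gas phase, came out 6.5 kcal/mol too large.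

Now I go inside each saddle point and ask how far each new bond has come. Bond orders are Wiberg bond orders in the IAO basis, at B3LYP-D3(BJ)/def2-SVP.

I start with the substituted carbon at oxygen path. C9-C7 stands at 42% of its change in bond order at the transition state of the substituted carbon at oxygen path, while O8-C6 stands at 17% of its change in bond order. I write down the ranking of the pair: at the transition state of the substituted carbon at oxygen path, C9-C7 is further along than O8-C6.

Now the substituted carbon at carbon path. C9-C6 stands at 26% of its change in bond order at the transition state of the substituted carbon at carbon path, and O8-C7 stands at 33% of its change in bond order.

I have both paths in front of me, so I set them side by side. The substituted carbon at carbon path is favoured over the substituted carbon at oxygen path, of the paths computed. The barrier in electronic energy above the separated molecules at ωB97M-V/def2-TZVP//B3LYP-D3(BJ)/def2-SVP in the gas phase of the substituted carbon at oxygen path lies 3.5 kcal/mol above that of the substituted carbon at carbon path.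

What sets the two saddle points apart? I take one question at a time. How much bond change does each one carry? The mean share of their change in bond order that the two forming bonds have made at the transition state of the substituted carbon at carbon path, 30%, and that at the transition state of the substituted carbon at oxygen path, 30%, are about the same. How evenly is that change shared between the two new bonds? The synchronicity at the transition state of the substituted carbon at oxygen path, 0.58, is smaller than that at the transition state of the substituted carbon at carbon path, 0.88. And where do the saddle points sit along the path? The transition state is early in both paths.

One more pair of barriers belongs on my page. The barrier in electronic energy above the separated molecules at B3LYP-D3(BJ)/def2-SVP in the gas phase on the substituted carbon at oxygen path, 12.7 kcal/mol, is higher than that on the substituted carbon at carbon path, 8.6 kcal/mol.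

Last come the products. The reaction energy in electronic energy between the separate, relaxed molecules of the two sides at ωB97M-V/def2-TZVP//B3LYP-D3(BJ)/def2-SVP in the gas phase on the substituted carbon at oxygen path, -52.9 kcal/mol, is higher than that on the substituted carbon at carbon path, -57.6 kcal/mol.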